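On seeing the structures, the forecaster thought of an amino group shifting from one carbon to another while a small ring closes. The reactant is `C=C(C)NC(N)=O`, written with labels as `C[C:2](N[C:7](=O)[NH2:3])=[CH2:9]`, and the product is `CC1(CN)NC1=O`, written with labels as `C[C:2]1([CH2:9][NH2:3])N[C:7]1=O`. Read off the drawings, three bonds are at stake. C7-N3 breaks. N3-C9 forms. C7-C2 forms, and with it a three-membered ring appears in the product, made of C2, C7 and the nitrogen that joins them. C2-C9 drops to a single bond. The four reacting atoms N3, C7, C2 and C9 make up a four-membered ring at the saddle point.

The forecaster reasoned that a shift of this kind through a four-atom ring should be electronically disfavoured and geometrically awkward. It reasoned that the reactant would give up the stabilisation of its urea group and of the nitrogen next to the alkene. The forecaster argued that the three-membered ring with its carbonyl group would be costly to build. The forecaster concluded that the barrier should be very high. The forecaster inferred that the transition state should be late, and that the breaking bond should be substantially stretched there. It expected the methyl group on C2 and the carbonyl oxygen to give some help, but it thought that neither could make up for what the reactant gives up.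

The RGD1 data set gives the saddle point and the energies: electronic energies at B3LYP-D3/TZVP in the gas phase, each side as the set optimised it. Ours, on the set's geometries, are the bond orders (Wiberg, IAO basis) and the IAO charges, at B3LYP-D3(BJ)/def2-SVP. The set assigned the saddle point to this reaction with a trained classifier, and it reports no path followed from it at a DFT level.

The geometry of the four-atom ring comes next. The saddle point shows lengths of 1.69 Å for C7-C2 and 1.88 Å for N3-C9 and 1.54 Å for C7-N3 at the transition state. The two bonds to the migrating nitrogen can be set side by side: C7-N3 at the transition state, 1.54 Å, is shorter than N3-C9, 1.88 Å. The bond orders describe the same picture, with C7-N3 with a bond order of 0.82 at the transition state and C2-C9 with a bond order of 1.21. For the two new bonds, the bond order of C7-C2 at the transition state, 0.52, and that of N3-C9, 0.55, are about the same. On how far each bond has changed: C7-C2 stands at 58% of its change in bond order at the transition state, and N3-C9 stands at 53% of its change in bond order. For the urea bond, C7-N3 stands at 30% of its change in bond order. Over the whole set, the three forming and breaking bonds have made 47% of their change in bond order on average.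

Now the energies. The calculation gives an 88.9 kcal/mol barrier above the reactant. It also gives a reaction energy that comes to 43.3 kcal/mol. For the way back it gives a reverse barrier above the product that comes to 45.6 kcal/mol.

The verdicts come item by item. On the height of the climb: the blind forecast of 68.0 kcal/mol for the barrier came out 20.9 kcal/mol too low. On the new bond to nitrogen: the blind forecast of 2.02 Å for N3-C9 at the transition state came out 0.14 Å too long, which counts as a hit. On the urea bond: the forecast of 2.10 Å for C7-N3 came out 0.56 Å too long. On the look of the saddle point: the blind forecast that the transition state would be late does not hold: this is a central transition state.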